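`C/[N:4]=[C:3](\C)[O:5][C:7](=O)C(F)F`

The bonds to look at are N4-C7, to be made, and O5-C7, to be broken, in `C/[N:4]=[C:3](\C)[O:5][C:7](=O)C(F)F>>C[N:4]([C:3](C)=[O:5])[C:7](=O)C(F)F`. The step drawn here, read from left to right, is a Mumm rearrangement.

The reactant is an open chain with no ring. N4 carries a methyl group and a double bond to C3. C3 carries a second methyl group and O5, and O5 is joined by a single bond to C7. C7 is a carbonyl carbon: besides O5 it bears its own carbonyl oxygen and a difluoromethyl group, whose carbon holds one hydrogen and two fluorines. The double bond between C3 and N4 is drawn with a fixed geometry: the methyl group on N4 and the methyl group on C3 stand on the same side of it, and O5 stands on the opposite side from the methyl group on N4. N4 and C7 share no bond in the reactant. They are linked through C3 and O5, in a chain of four atoms, so C7 has to change partner from O5 to N4. One bond forms and one breaks: N4-C7 forms, O5-C7 breaks. Two further bonds change their order: C3-O5 rises to a double bond, and C3-N4 drops to a single bond. The product is an open-chain imide: N4 now bears three single bonds, to its methyl group, to C3 and to C7, and C3 and C7 are both carbonyl carbons, with O5 as the carbonyl oxygen on C3.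

Geometries from B3LYP-D3(BJ)/def2-SVP; on them electronic energies in the gas phase, barriers from the reactant at its lowest located minimum. -1.7 kcal/mol: by so much this step's barrier moves from M06-2X/def2-TZVP, 15.5 kcal/mol, to ωB97M-V/def2-TZVP, 13.8 kcal/mol. Its class, 96 steps computed alike, has a median of -2.5 kcal/mol for that change, with eight of ten from -2.9 kcal/mol to -2.1 kcal/mol: this step lies over the upper end of that span. What to allow for on a next step of this class computed alike: 0.4 kcal/mol around the barrier at M06-2X/def2-TZVP with the class's median added, as in eight of ten or more of these steps. For this step the sum is 13.0 kcal/mol and the barrier at ωB97M-V/def2-TZVP 13.8 kcal/mol: 0.8 kcal/mol apart, outside the allowance; with nothing added the two barriers lie 1.7 kcal/mol apart; this step is itself among the 96 steps counted.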